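What happens when this amine borane meets this imine, and what barrier belongs to the step?

Start with the groups on the reacting atoms, in `c1ccc([NH2+:4][BH3-:7])cc1.C1CC1[N:6]=[CH2:5]>>c1ccc([NH:4][BH2:7])cc1.C1CC1[NH:6][CH3:5]`.

As drawn, from left to right, this step is a transfer of two hydrogens from an amine borane to an imine.

In the amine borane `[BH3-:7][NH2+:4]c1ccccc1`, N4 bears the phenyl ring, B7, H4 and one further hydrogen. B7 bears H7 and two further hydrogens. N4 carries a formal positive charge and B7 a formal negative charge. In the imine `[CH2:5]=[N:6]C1CC1`, C5 is a methylene end, joined by a double bond to N6, and N6 bears the cyclopropyl group.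

H4 passes from N4 to N6, and H7 passes from B7 to C5. H4-N4 and B7-H7 break, H4-N6 and H7-C5 form, and C5-N6 drops to a single bond. In the amine `[CH3:5][NH:6]C1CC1`, N6 now bears the former H4 and C5 is a methyl carbon bearing the former H7. In `[BH2:7][NH:4]c1ccccc1`, N4 and B7 carry no formal charge.

Gas phase, electronic energies, barriers from the separated molecules; the geometries come from B3LYP-D3(BJ)/def2-SVP.

The barrier of this step: 10.7 kcal/mol at B3LYP/def2-SVP; 3.9 kcal/mol at B3LYP-D3(BJ)/def2-SVP; the move, -6.8 kcal/mol.

In its class 122 steps are computed alike, median move -7.3 kcal/mol; eight of ten are found in the span from -8.3 kcal/mol to -5.9 kcal/mol: this step lies inside that span.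

For a next step of this class computed alike, add the class's median to its barrier at B3LYP/def2-SVP and allow 1.4 kcal/mol either way for the barrier at B3LYP-D3(BJ)/def2-SVP: the sum lay that near in eight of ten or more of the steps counted.

The bare distance between this step's two barriers is 6.8 kcal/mol; the sum comes to 3.4 kcal/mol with the median, 0.5 kcal/mol away: within the allowance.

This step does not belong to the 122 steps counted. This step's barrier is better taken from ωB97M-V/def2-TZVP, which on the same geometries gives 12.0 kcal/mol.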